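Groups first, read straight off the drawing: `CCC(=O)[C@H:4]([CH:7]=[CH2:8])[N+:2](C)(C)[O-:3]>>CCC(=O)/[CH:4]=[CH:7]/[CH2:8][O:3][N:2](C)C`. On the left, C4 is a stereocentre carrying one hydrogen, a propanoyl group, a vinyl group and the positively charged nitrogen N2. The vinyl group is attached through C7, which has one hydrogen, and C8 is its methylene end. N2 carries two methyl groups and O3, and O3 has the negative formal charge, which leaves the molecule neutral overall with opposite charges on two bonded atoms. The step drawn here, read from left to right, is a [2,3]-Meisenheimer rearrangement of an allylic amine oxide. On the right stands an open chain. The propanoyl group is attached to C4, C4 is double-bonded to C7 with a trans arrangement as drawn, C7 is bonded to the methylene carbon C8, and C8 carries O3. O3 is bonded to N2, which is now an uncharged nitrogen with its two methyl groups. The new bond on the product side is C8-O3. C4-N2 breaks. C7-C4 rises to a double bond and C8-C7 drops to a single bond. The new double bond stands directly beside the carbonyl group. On the right, C4 is no stereocentre, and neither N2 nor O3 has a formal charge.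

Reaction energies are differences between the reactant and the product, each at its lowest located minimum; the energies are electronic, in the gas phase; one set of geometries, optimised at B3LYP-D3(BJ)/def2-SVP, serves both levels. From B3LYP-D3(BJ)/def2-SVP to B3LYP-D3(BJ)/def2-TZVP this step's reaction energy goes from -17.9 kcal/mol to -15.3 kcal/mol: a shift of +2.6 kcal/mol. Over 91 counted steps of this class, the median shift is +3.5 kcal/mol and eight of ten fall between +2.6 kcal/mol and +4.5 kcal/mol; among those counted, this step lies at the lower end of that span. With a further step of this class in hand, the reaction energy at B3LYP-D3(BJ)/def2-TZVP is estimated as the one at B3LYP-D3(BJ)/def2-SVP plus 3.5 kcal/mol, give or take 1.0 kcal/mol, as far as that span reaches from the median; what the margin covers is the shift's spread among the counted steps, not the error of either level. Applied to this step, the rule turns -17.9 kcal/mol into -14.4 kcal/mol (plus 3.5 kcal/mol); at B3LYP-D3(BJ)/def2-TZVP the calculation gives -15.3 kcal/mol, 0.9 kcal/mol away, inside the margin; the rule aside, 2.6 kcal/mol separates the value at B3LYP-D3(BJ)/def2-SVP from the value at B3LYP-D3(BJ)/def2-TZVP.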